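`COC(=O)[C:1]#[N+:3][O-:9].c1coc([CH:7]=[S:2])n1`

Two bonds have to be made, C1-S2 and O9-C7, and the reaction as drawn is `COC(=O)[C:1]#[N+:3][O-:9].c1coc([CH:7]=[S:2])n1>>COC(=O)[C:1]1=[N:3][O:9][C@H:7](c2ncco2)[S:2]1`. C1-N3, drawn triple on the left, is drawn double on the right, and S2-C7 drops to a single bond. As drawn, from left to right, this step is a 1,3-dipolar cycloaddition of a nitrile oxide to a thiocarbonyl group. Partner A is `COC(=O)[C:1]#[N+:3][O-:9]`, which bears C1, N3 and O9, and partner B is `[S:2]=[CH:7]c1ncco1`, which bears S2 and C7. In partner A, N3 carries a formal positive charge and O9 a formal negative charge, and C1 bears the methyl ester group. In partner B, S2 is doubly bound to C7, which bears a hydrogen and a five-membered ring containing oxygen and nitrogen, attached through the carbon between those two atoms. C1 and O9 are the ends of partner A, and S2 and C7 are the ends of the double bond in partner B, so each partner brings its two ends to the new ring. The product holds a five-membered ring of C1, N3, O9, C7 and S2.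

Do the two new bonds arise in one stage or in two? The path has a single stage. The saddle point has a single imaginary frequency of 247i cm-1, and of the stretching of the two forming bonds in the imaginary mode, C1-S2 makes up 69%. How long are the new bonds there? The optimised structure has lengths of 2.38 Å for C1-S2 and 2.59 Å for O9-C7 at the transition state. The path ends with C1-S2 measuring 1.77 Å at the product end of the path and O9-C7 measuring 1.45 Å.

By bond order is meant the Wiberg bond order in the IAO basis, by charge the IAO charge, at B3LYP-D3(BJ)/def2-SVP. How far has each bond come? The saddle point shows a C1-S2 bond order of 0.30 at the transition state and an O9-C7 bond order of 0.14. In terms of progress, C1-S2 has made 29% of its change in bond order, and O9-C7 has made 15% of its change in bond order. As for the sequence, along the path C1-S2 changes before O9-C7, with a synchronicity of 0.69 at the transition state. The bonds inherited from the partners stand at a C1-N3 bond order of 2.08 at the transition state, an S2-C7 bond order of 1.61 and an N3-O9 bond order of 1.48. Where between reactant and product does this point lie? The transition state is early, and on average the two forming bonds stand at 22% of their change in bond order at the transition state.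

Does either partner give electrons to the other on the way there? The saddle point carries a net charge of -0.01 e on partner A at the transition state and a net charge of 0.01 e on partner B at the transition state. Of the two orbital pairings, the gap from the HOMO of partner A to the LUMO of partner B at B3LYP-D3(BJ)/def2-SVP, 4.7 eV, is larger than the gap from the HOMO of partner B to the LUMO of partner A at B3LYP-D3(BJ)/def2-SVP, 4.3 eV.

What does it cost to bend each partner into shape, and how high is the step? Unless something else is named, barriers are counted from the separated molecules and given in electronic energy, in the gas phase, at M06-2X/def2-TZVP//B3LYP-D3(BJ)/def2-SVP. For the bending, the electronic distortion energy of partner A at B3LYP-D3(BJ)/def2-SVP in the gas phase, 10.0 kcal/mol, is larger than that of partner B, 2.4 kcal/mol. Opposite this stands an electronic interaction energy of -12.8 kcal/mol between the two distorted partners at the transition state at B3LYP-D3(BJ)/def2-SVP in the gas phase. The calculation finds a barrier that comes to 5.8 kcal/mol above the separated molecules, in electronic energy at M06-2X/def2-TZVP//B3LYP-D3(BJ)/def2-SVP in the gas phase. The step ends with a reaction energy that comes to -43.3 kcal/mol between the separate, relaxed molecules of the two sides, in electronic energy at M06-2X/def2-TZVP//B3LYP-D3(BJ)/def2-SVP in the gas phase.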